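Question: how do the four paths by which `C=[N+]([O-])CC(=O)OC` can add to `C=COC` compare, from their bonds to their barriers?

The labelled dipole is `COC(=O)C[N+:5](=[CH2:8])[O-:4]`. Its C8 is a bare methylene end, doubly bonded to the positively charged N5. N5 also carries the negatively charged O4 and a methylene group that leads to the methyl ester. The labelled alkene is `CO[CH:3]=[CH2:2]`. Its C3 bears the methoxy group, and its C2 is a bare methylene end.

Each molecule offers two ends, and these can meet in two ways. Along one way C8-C2 and O4-C3 form, and the methoxy-bearing C3 ends up bonded to O4. Along the other way C8-C3 and O4-C2 form, and C3 ends up bonded to C8. On both ways C8-N5 and C2-C3 drop to single bonds in the same step. Either way the drawn product holds a ring of five atoms: N5, O4, C8, C2 and C3. Each way comes in an exo and an endo form with the same bonds. That gives four named paths: the exo substituted carbon at oxygen path to `COC(=O)CN1CC[C@@H](OC)O1`, the endo substituted carbon at oxygen path to `COC(=O)CN1CC[C@H](OC)O1`, the endo substituted carbon at carbon path to `COC(=O)CN1C[C@H](OC)CO1` and the exo substituted carbon at carbon path to `COC(=O)CN1C[C@@H](OC)CO1`. Within each pair the exo and endo products are drawn as mirror images, but the hand shown is arbitrary, as each path gives both enantiomers.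

The forecaster reasoned that the methoxy group would push electron density onto C2 and that the dipole's empty orbital would have its larger coefficient on C8. It reasoned that matching these coefficients would bond C8 to C2 and close O4 onto C3. The forecaster expected that both paths with the substituted carbon at oxygen would have lower barriers than both paths with the substituted carbon at carbon. It judged that a methoxy group would lack a pi system to offer, and it expected that the exo path would have the slightly lower barrier in each pair.

Here the level is ωB97M-V/def2-TZVP//B3LYP-D3(BJ)/def2-SVP in the gas phase, energies are told in electronic energy and a barrier is measured from the separated molecules, save where something else is named. The blind forecast that the barriers would rise in the order the exo substituted carbon at oxygen path, the endo substituted carbon at oxygen path, the exo substituted carbon at carbon path and the endo substituted carbon at carbon path does not hold: in rising order of the barrier in electronic energy above the separated molecules at ωB97M-V/def2-TZVP//B3LYP-D3(BJ)/def2-SVP in the gas phase: the endo substituted carbon at oxygen path, 9.0 kcal/mol, and the exo substituted carbon at oxygen path, 9.9 kcal/mol, about the same; the endo substituted carbon at carbon path, 16.6 kcal/mol; the exo substituted carbon at carbon path, 17.9 kcal/mol.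

What do the four transition states look like? At each of them the reacting atoms form a ring of five atoms. In the pair that joins C8 to C2, the optimised structures show C8-C2 at 2.15 Å and O4-C3 at 2.29 Å at the transition state of the exo substituted carbon at oxygen path and C8-C2 at 2.14 Å and O4-C3 at 2.27 Å at the transition state of the endo substituted carbon at oxygen path. In the pair that joins C8 to C3, the saddle points have C8-C3 at 2.15 Å and O4-C2 at 2.15 Å at the transition state of the endo substituted carbon at carbon path and C8-C3 at 2.11 Å and O4-C2 at 2.09 Å at the transition state of the exo substituted carbon at carbon path.

For what comes next, the charges are IAO charges and the bond orders are of Wiberg's kind, in the IAO basis, at B3LYP-D3(BJ)/def2-SVP. Along the reaction coordinate, the transition state of the exo substituted carbon at oxygen path is early, and the transition state of the endo substituted carbon at oxygen path is early. In the other pair, the transition state of the endo substituted carbon at carbon path is early, while the transition state of the exo substituted carbon at carbon path is central.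

The pair that joins C8 to C2 comes up for direct comparison now. The barrier in electronic energy above the separated molecules at ωB97M-V/def2-TZVP//B3LYP-D3(BJ)/def2-SVP in the gas phase of the endo substituted carbon at oxygen path and that of the exo substituted carbon at oxygen path lie 0.9 kcal/mol apart, which counts as about the same. The endo substituted carbon at oxygen path and the exo substituted carbon at oxygen path lie too close to name a winner. Across the two ways of joining the ends, the endo forms give this gap: the barrier in electronic energy above the separated molecules at ωB97M-V/def2-TZVP//B3LYP-D3(BJ)/def2-SVP in the gas phase of the endo substituted carbon at oxygen path lies 7.6 kcal/mol below that of the endo substituted carbon at carbon path. The remaining cross comparison is this one: the barrier in electronic energy above the separated molecules at ωB97M-V/def2-TZVP//B3LYP-D3(BJ)/def2-SVP in the gas phase of the endo substituted carbon at oxygen path lies 8.9 kcal/mol below that of the exo substituted carbon at carbon path.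

Next comes the dipole's oxygen: in rising order of the charge on O4 at the transition state: the exo substituted carbon at oxygen path, -0.51 e, and the endo substituted carbon at oxygen path, -0.50 e, about the same; the endo substituted carbon at carbon path, -0.43 e, and the exo substituted carbon at carbon path, -0.43 e, about the same.

Does the charge on O4 at the transition state go along with the barrier here?

Among the four paths, in every pair that differs in both, the lower barrier in electronic energy above the separated molecules at ωB97M-V/def2-TZVP//B3LYP-D3(BJ)/def2-SVP in the gas phase goes with the more negative charge on O4 at the transition state; in one further pair the barrier differs though that charge does not.

For the closed rings, in rising order of the reaction energy in electronic energy between the separate, relaxed molecules of the two sides at ωB97M-V/def2-TZVP//B3LYP-D3(BJ)/def2-SVP in the gas phase: the endo substituted carbon at oxygen path, -42.5 kcal/mol, and the exo substituted carbon at oxygen path, -41.6 kcal/mol, about the same; the endo substituted carbon at carbon path, -32.9 kcal/mol, and the exo substituted carbon at carbon path, -32.9 kcal/mol, about the same. The small gap between the mirror-image products with the substituted carbon at oxygen can only come from the conformers computed.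

Does the reaction energy go along with the barrier here?

Among the four paths, in every pair that differs in both, the lower barrier in electronic energy above the separated molecules at ωB97M-V/def2-TZVP//B3LYP-D3(BJ)/def2-SVP in the gas phase goes with the lower reaction energy between the separate, relaxed molecules of the two sides; in one further pair the barrier differs though the reaction energy does not.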